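At the reactant end of the path stands a single molecule, `C[C@H:5]([C:4]#[N:7])[CH2:6][CH2:9]O`, with every bond still as drawn. C5 bears a methyl group, the cyano group made of C4 and N7, and the methylene carbon C6. C6 is joined to C9, and C9 carries the hydroxyl group as well as H9. The products are two: `C[CH:5]=[C:4]=[NH:7]` and `O[CH:9]=[CH2:6]`. Comparing the drawn structures gives the list of changes. N7-H9 forms. C9-H9 breaks. C5-C6 breaks, and this is what divides the molecule into two fragments. Within the fragments, C6-C9 rises to a double bond, C5-C4 rises to a double bond, and the triple bond C4-N7 is drawn as a double bond in the product. The atoms H9, C9, C6, C5, C4 and N7 are linked in a closed sequence by these bonds, so the reacting atoms form a ring of six atoms at the transition state.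

The drawing leaves several things open. Does the hydrogen move in the same stage in which the carbon skeleton comes apart? Where along the path does each of the three made or broken bonds reach the midpoint of its change? Where does the transition state lie, and how high is it?

Two conventions are needed for what comes next. Throughout, by bond order is meant the Wiberg bond order in the IAO basis, by charge the IAO charge. Likewise, energies are given in electronic energy at B3LYP-D3(BJ)/def2-SVP in the gas phase, unless something else is named, and a barrier is counted from the minimum at the reactant end of the path.

The place to look at the start of the stretch is the distance between N7 and H9, beside the two bonds that break in this reaction: the calculation finds that at 2% of the stretch of the path in which the bonds change the electronic energy at B3LYP-D3(BJ)/def2-SVP in the gas phase is 23.2 kcal/mol above the minimum at the reactant end of the path, with N7-H9 at 1.93 Å (bond order 0.04), C9-H9 at 1.10 Å (0.91), C5-C6 at 1.74 Å (0.90).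

As for the course of the path as a whole, the path runs in one stage. The midpoints of the three bonds can be given one by one. According to the calculation, C5-C6 reaches half of its change at 58% of the stretch of the path in which the bonds change. For the hydrogen's old bond, C9-H9 reaches half of its change at 60% of that stretch, and for its new bond, N7-H9 reaches half of its change at 61% of that stretch.

The next question is the position of the saddle point. The calculation shows that the transition state comes at 64% of that stretch, and judged by how far the bond changes have come, the transition state is late. The calculation also finds that at the transition state, C5-C6 and C9-H9 are about equally far along.

What is the height of this saddle point? The calculation gives a barrier of 65.4 kcal/mol in electronic energy above the minimum at the reactant end of the path at B3LYP-D3(BJ)/def2-SVP in the gas phase. On the same geometries the second treatment gives a barrier of 73.7 kcal/mol in electronic energy above the minimum at the reactant end of the path at ωB97M-V/def2-TZVP//B3LYP-D3(BJ)/def2-SVP in the gas phase.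

Beyond the saddle point the thing to inspect is where H9 now stands between C9 and N7, and what is left between C5 and C6: the calculation finds that at 75% of the stretch of the path in which the bonds change the electronic energy at B3LYP-D3(BJ)/def2-SVP in the gas phase is 63.1 kcal/mol above the minimum at the reactant end of the path, with N7-H9 at 1.10 Å (bond order 0.70), C9-H9 at 1.68 Å (0.17), C5-C6 at 2.36 Å (0.20).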